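Which groups sit on the reacting atoms? They stand in the drawing: `[CH3:8][OH:1].C[C:2](C)=[N:9]c1cccc(Cl)c1>>[CH2:8]=[O:1].C[CH:2](C)[NH:9]c1cccc(Cl)c1`.

As drawn, from left to right, this step is an uncatalysed transfer of two hydrogens from an alcohol to an imine.

What is each molecule on the left? The alcohol is methanol: C8 carries three hydrogens, one of them H8, and is bonded to O1, which carries H1. In the imine, C2 bears two methyl groups and carries no hydrogen. It is double-bonded to N9, and N9 bears a phenyl ring with a chlorine at the meta position.

What stands on the right? One product is formaldehyde, in which C8 carries two hydrogens and O1 carries none. The other is an amine, in which C2 carries two methyl groups and the former H8, while N9 carries the former H1 and the chlorophenyl ring.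

Which atoms give up hydrogen, and which receive it? C8 and O1 give it up, and these two atoms are bonded to each other. C2 and N9 receive it, and these two are also bonded to each other.

Which bonds are new, and which are gone? On the product side, H8-C2 and H1-N9 are new bonds. H8-C8 is lost, and O1-H1 is lost. C8-O1 rises to a double bond, and C2-N9 drops to a single bond.

Both levels are run on one set of geometries, from B3LYP-D3(BJ)/def2-SVP; reaction energies are differences between the separate, relaxed molecules of the two sides; the comparison is of electronic energies in the gas phase.

The reaction energy of this step is -2.9 kcal/mol at B3LYP-D3(BJ)/def2-SVP, -0.1 kcal/mol at ωB97M-V/def2-TZVP; that is a shift of +2.8 kcal/mol.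

Among the 168 steps counted for this class, shifts run from +0.2 kcal/mol to +2.8 kcal/mol in eight cases of ten, with a median of +1.7 kcal/mol; among those counted, this step lies at the upper end of that span.

Given a further step of the class, the class's rule gives that step's reaction energy at ωB97M-V/def2-TZVP as the one at B3LYP-D3(BJ)/def2-SVP plus 1.7 kcal/mol, give or take 1.5 kcal/mol, that span's farthest reach from its median; the margin is on the shift between the two levels alone, not on how accurate either level is.

Applied to this step, the rule turns -2.9 kcal/mol into -1.2 kcal/mol (plus 1.7 kcal/mol); at ωB97M-V/def2-TZVP the calculation gives -0.1 kcal/mol, a gap of 1.1 kcal/mol, inside the margin.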